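To the forecaster the two structures should give a ring closure in which a three-atom unit adds across an alkene. The drawn molecules set the frame. One reactant is `COc1ccc([C:5]#[N+:8][O-:4])cc1`, an aryl ring with a methoxy group at one end and, opposite to it, a linear chain of carbon, nitrogen and oxygen; the carbon C5 is attached to the ring, N8 carries the formal positive charge and O4 the formal negative one. The other reactant is `[CH2:9]=[CH:2]SC`, an alkene whose carbon C2 bears a methylthio group and whose carbon C9 is an unsubstituted methylene end. In the product `COc1ccc([C:5]2=[N:8][O:4][CH2:9][C@H:2]2SC)cc1` these atoms sit in one ring of five members. C5-C2 forms and O4-C9 forms, while the triple bond drawn between C5 and N8 becomes a double bond and the alkene double bond becomes a single bond.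

The forecaster reasoned that the two new bonds would not be equally long at the saddle point. It thought that bonding between the two carbons should develop more readily, and it mistook the oxygen end of the three-atom unit, which in a nitrile oxide such as this is the more nucleophilic end, for the less nucleophilic one. The carbon-carbon contact was therefore expected to be the shorter of the two and the carbon-oxygen contact the longer. On the barrier, the forecaster argued that donation from the sulfur lone pair should ease the reaction. It also thought that the methoxy group should make its partner somewhat less reactive toward this alkene. The forecaster assumed that joining two free molecules in the gas phase would carry an entropic cost, and it expected a middling free-energy barrier as the outcome. The long contacts that it pictured, set against the bond lengths of the product, led to the guess that the transition state would be early.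

The names used from here on are fixed as follows: partner A is `COc1ccc([C:5]#[N+:8][O-:4])cc1`, which bears O4, C5 and N8, and partner B is `[CH2:9]=[CH:2]SC`, which bears C2 and C9. At the optimised saddle point the reacting atoms form a ring of five atoms, and along the path the bonds change in one stage. The carbon-carbon contact comes out with C5-C2 at 2.22 Å at the transition state, to be set beside C5-C2 at 1.52 Å at the product end of the path. On this distance, the blind forecast of 2.20 Å for C5-C2 at the transition state came out 0.02 Å too short, which counts as a hit. The second contact is that of the oxygen with the methylene end, and the same structure has O4-C9 at 2.24 Å, against O4-C9 at 1.44 Å at the product end of the path. The blind forecast of 2.40 Å for O4-C9 at the transition state came out 0.16 Å too long.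

Lengths say where the atoms stand; how much bonding has developed is a separate question, and for it a convention is needed: by bond order is meant the Wiberg bond order in the IAO basis, by charge the IAO charge, at B3LYP-D3(BJ)/def2-SVP. For the two new bonds, the bond order of C5-C2 at the transition state, 0.30, and that of O4-C9, 0.26, are about the same. Within partner A the calculation finds a bond order of 2.05 for C5-N8 at the transition state and a bond order of 1.38 for N8-O4, and the alkene of partner B shows a bond order of 1.63 for C2-C9. Counted as progress, on average the two forming bonds stand at 29% of their change in bond order. As to the position of the saddle point on the way from reactants to product, the blind forecast that the transition state would be early holds: the transition state is early.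

Charge moves between the partners as well: partner A has taken up 0.03 e of charge at the transition state. The frontier orbitals give the two possible pairings, and the gap from the HOMO of partner A to the LUMO of partner B at B3LYP-D3(BJ)/def2-SVP, 6.3 eV, is larger than the gap from the HOMO of partner B to the LUMO of partner A at B3LYP-D3(BJ)/def2-SVP, 4.7 eV.

What remains is the height of the saddle point. The convention for it: energies are given in free energy (low modes after Grimme, 1 atm) at ωB97M-V/def2-TZVP//B3LYP-D3(BJ)/def2-SVP in the gas phase, unless something else is named, and a barrier is counted from the separated molecules. The electronic part can be split into the cost of bending each partner into its shape at the saddle point and the interaction between the bent partners: the 20.2 kcal/mol of electronic energy to distort partner A, the 10.1 kcal/mol of electronic energy to distort partner B and the electronic interaction energy of -18.9 kcal/mol between them add up to the barrier of 11.4 kcal/mol in electronic energy above the separated molecules at B3LYP-D3(BJ)/def2-SVP in the gas phase. The product side is reached with a reaction energy in free energy (low modes after Grimme, 1 atm) between the separate, relaxed molecules of the two sides at ωB97M-V/def2-TZVP//B3LYP-D3(BJ)/def2-SVP in the gas phase that comes to -29.5 kcal/mol. For the climb itself the computed value is a barrier in free energy (low modes after Grimme, 1 atm) above the separated molecules at ωB97M-V/def2-TZVP//B3LYP-D3(BJ)/def2-SVP in the gas phase that comes to 30.9 kcal/mol. Here the blind forecast of 21.0 kcal/mol for the barrier in free energy (low modes after Grimme, 1 atm) above the separated molecules at ωB97M-V/def2-TZVP//B3LYP-D3(BJ)/def2-SVP in the gas phase came out 9.9 kcal/mol too low.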